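Bonds to track in this one, reaction as drawn: `Fc1ccc([C@H:9]2[CH:6]=[CH:4][O:3]2)cc1>>Fc1ccc(/[CH:9]=[CH:6]/[CH:4]=[O:3])cc1`. O3-C9 breaks. O3-C4 rises to a double bond. C6-C9 rises to a double bond. C4-C6 drops to a single bond. That is the whole list: one bond breaks, no new pair of atoms gets joined, and the other three bonds already exist and only change order.

Read the left side properly. The reactant is a four-membered ring of one oxygen and three carbons. Walking round it: O3 is singly bonded to C4 and to C9, C4 is double-bonded to C6, and C6 is singly bonded to C9, which closes the loop. C9 is the saturated ring carbon, a drawn stereocentre carrying one hydrogen and the fluorophenyl ring. C4 and C6 carry one hydrogen each. The fluorine stands para to C9 on the benzene ring, away from the bonds on the list.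

Now the right side. It is an open chain: the fluorophenyl ring on C9, C9 double-bonded to C6, C6 singly bonded to C4, C4 double-bonded to O3. So the product is an unsaturated aldehyde with C4 as the aldehyde carbon, and the carbon-carbon double bond is drawn trans. C9 carries no stereocentre on this side.

Arrow pushing on the drawing needs two arrows, note to self: the pair of O3-C9 goes into C6-C9, and the second pair of C4-C6 goes into O3-C4. Two electron pairs, one ring opened, one saddle point between the ring and the chain.

How high is that saddle point?

Each number in a solvent rests on single points at the gas-phase geometries, in electronic energy at B3LYP-D3(BJ)/def2-SVP, and is set against the gas phase; the barrier is counted from the minimum at the reactant end of the path; up to 0.5 kcal/mol counts as about the same. For this ring opening the calculation finds a barrier of 15.9 kcal/mol in the gas phase. C9 keeps its fluorophenyl ring on both sides of the arrow, and O3 ends as the aldehyde oxygen. For acetonitrile, the conductor-like model lowers the barrier by 1.6 kcal/mol; SMD lowers it by 1.2 kcal/mol. For toluene, the conductor-like model lowers the barrier by 0.9 kcal/mol; SMD lowers it by 0.6 kcal/mol. Of the two solvents in the conductor-like model, acetonitrile gives the lower barrier, by 0.7 kcal/mol. By charge is meant the IAO charge. The labelled atoms are O3, C4, C6 and C9 of the ring drawn in the reactant, and the bonds that change at them are O3-C9, O3-C4, C6-C9 and C4-C6. The labelled atoms bear 0.16 e more charge, whatever its sign, at the transition state than at the reactant end of the path. Take 100 steps computed alike whose labelled atoms bear over 0.10 e more charge, signs aside, at the transition state: acetonitrile in the conductor-like model lowers the barrier in 64 of them, leaves it about the same in 20 and raises it in 16; this step is among the 64 with the lower barrier; in SMD acetonitrile lowers this step's barrier.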